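The two partners are drawn as `CC(C)/[CH:4]=[S+:7]/[O-:9]` and `c1ccc(C[C:2]#[CH:8])nc1`. In the sulfur compound, C4 carries an isopropyl group and one hydrogen and is double-bonded to S7, which bears a formal positive charge; O9, the terminal atom on S7, bears the formal negative charge. In the alkyne, a triple bond joins C2 and C8: C8 is the terminal carbon with its hydrogen, and C2 carries a methylene group linked to the pyridine ring at the position next to the ring nitrogen. The reacting ends of the sulfur compound are C4 and O9, and those of the alkyne are C2 and C8.

Two pairings are open, and each closes a five-membered ring of C4, S7, O9 and both alkyne carbons. The path named substituted carbon at carbon, `CC(C)/[CH:4]=[S+:7]/[O-:9].c1ccc(C[C:2]#[CH:8])nc1>>CC(C)[C@H:4]1[S:7][O:9][CH:8]=[C:2]1Cc1ccccn1`, forms C4-C2 and O9-C8 and leads to `CC(C)[C@H]1SOC=C1Cc1ccccn1`. The path named substituted carbon at oxygen, `CC(C)/[CH:4]=[S+:7]/[O-:9].c1ccc(C[C:2]#[CH:8])nc1>>CC(C)[C@H:4]1[S:7][O:9][C:2](Cc2ccccn2)=[CH:8]1`, forms C4-C8 and O9-C2 and leads to `CC(C)[C@@H:4]1[CH:8]=[C:2](Cc2ccccn2)[O:9][S:7]1`. On either path C4-S7 drops to a single bond and C2-C8 drops to a double bond. The pyridylmethyl group ends on the ring carbon joined to C4 in the one product and on the ring carbon joined to O9 in the other.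

The forecaster reasoned that the main interaction would run from the filled orbital of the alkyne to an empty orbital concentrated on C4. It reasoned that the larger orbital lobe of the alkyne should lie on the unsubstituted C8. The forecaster judged that the strongest overlap would pair C4 with C8 and O9 with C2. The forecaster argued that bonding C4 to C2 would set two substituents on adjacent ring atoms and raise the barrier. The forecaster expected that the substituted carbon at oxygen path would have the lower barrier.

What follows is electronic energy at ωB97M-V/def2-TZVP on geometries from B3LYP-D3(BJ)/def2-SVP in the gas phase wherever nothing else is named, with each barrier counted from the separated molecules. The blind forecast that the substituted carbon at oxygen path would have the lower barrier does not hold: the barrier in electronic energy above the separated molecules at ωB97M-V/def2-TZVP//B3LYP-D3(BJ)/def2-SVP in the gas phase on the substituted carbon at carbon path, 21.2 kcal/mol, and that on the substituted carbon at oxygen path, 20.3 kcal/mol, are about the same.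

By bond order is meant the Wiberg bond order in the IAO basis, at B3LYP-D3(BJ)/def2-SVP. At the transition state of each path the reacting atoms form a ring of five atoms, and the next question is how far each new bond has come. Starting with the ring that joins C4 to C2, C4-C2 has covered 33% of the way to its product bond order at the transition state of the substituted carbon at carbon path. Across the same ring, O9-C8 has covered 30% of the way to its product bond order. At the transition state of the substituted carbon at carbon path, C4-C2 and O9-C8 are about equally far along, and on average the two forming bonds stand at 32% of their change in bond order at the transition state of the substituted carbon at carbon path. In the ring that joins C4 to C8, C4-C8 has covered 38% of the way to its product bond order at the transition state of the substituted carbon at oxygen path. Across this ring, O9-C2 has covered 21% of the way to its product bond order. C4-C8 is further along than O9-C2 at the transition state of the substituted carbon at oxygen path, and on average the two forming bonds stand at 30% of their change in bond order at the transition state of the substituted carbon at oxygen path.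

Set side by side, the mean share of their change in bond order that the two forming bonds have made at the transition state of the substituted carbon at carbon path, 32%, and that at the transition state of the substituted carbon at oxygen path, 30%, are about the same. The balance between the two forming bonds is a separate question: the synchronicity at the transition state of the substituted carbon at carbon path, 0.96, is larger than that at the transition state of the substituted carbon at oxygen path, 0.70. As for the position of the saddle point along the path, the transition state is early in both paths.

The energies of the two paths come next. The barrier in electronic energy above the separated molecules at ωB97M-V/def2-TZVP//B3LYP-D3(BJ)/def2-SVP in the gas phase of the substituted carbon at oxygen path and that of the substituted carbon at carbon path lie 0.9 kcal/mol apart, which counts as about the same. The substituted carbon at oxygen path and the substituted carbon at carbon path lie too close to name a winner. Each path ends in its five-membered ring, and the reaction energy in electronic energy between the separate, relaxed molecules of the two sides at ωB97M-V/def2-TZVP//B3LYP-D3(BJ)/def2-SVP in the gas phase on the substituted carbon at carbon path, -53.2 kcal/mol, is higher than that on the substituted carbon at oxygen path, -54.7 kcal/mol. The barrier in electronic energy above the separated molecules at B3LYP-D3(BJ)/def2-SVP in the gas phase on the substituted carbon at carbon path, 9.8 kcal/mol, is higher than that on the substituted carbon at oxygen path, 8.2 kcal/mol.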